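In `C/[C:9](=[CH:7]/[C:2](c1ccc(Br)cc1)=[O:3])[O:1][CH:8]=O>>C[C:9](/[CH:7]=[C:2](/c1ccc(Br)cc1)[O:3][CH:8]=O)=[O:1]` the bond to be made is O3-C8 and the bond to be broken is O1-C8. As drawn, from left to right, this step is a 1,5-shift of an acyl group between the two oxygens of an enol ester of a 1,3-dicarbonyl compound. The acyl group here is a formyl group: C8 carries one hydrogen, a doubly bonded oxygen that stays as it is, and, in the reactant, a single bond to O1. O1 is also bonded to C9, which carries a methyl group and is joined by a double bond to C7. C7 bears one hydrogen and a single bond to C2. C2 is a ketone carbon, with a double bond to O3 and a benzene ring of six carbons that has a bromine atom para to C2. The two oxygens therefore stand at the two ends of the three-carbon chain C9, C7, C2: O1 carries the formyl group, and O3 is a carbonyl oxygen with no further substituent. The C7-C9 double bond is drawn with O1 cis to C2 and the methyl group trans to C2. The methyl group, the bromophenyl ring and the hydrogen on C7 stand outside the list of changing bonds.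

With C8 passing from O1 to O3, the bonds of the chain change as well, all in the same step. O3-C2 drops to a single bond, and C2-C7 rises to a double bond. C7-C9 drops to a single bond, and C9-O1 rises to a double bond. New in the product are a methyl ketone at C9, with O1 as its carbonyl oxygen, and a formyl group on O3. C2 now bears O3, the bromophenyl ring and a double bond to C7, drawn with O3 cis to C9.

Counted from the reactant at its lowest located minimum; in this class one molecule passes through the saddle point; all at B3LYP-D3(BJ)/def2-SVP, geometries and harmonic frequencies too, as an ideal gas at 298.15 K and 1 atm. Added here are the changes in zero-point energy and thermal enthalpy and the entropy term, which is minus the temperature times the change in entropy. A correction of +1.0 kcal/mol leads from 10.4 kcal/mol in electronic energy to 11.4 kcal/mol in free energy. One molecule keeps its translation and nearly all its rotation: the entropy term alone comes to +1.9 kcal/mol. In the 213 reactions counted for this class the median correction is +0.7 kcal/mol, four in five from -0.2 kcal/mol to +1.6 kcal/mol; here it lies inside that range. Among these reactions a correction of +0.7 kcal/mol brought the electronic barrier to the one in free energy, within a margin of 0.9 kcal/mol, in at least four cases in five. This reaction's own sum, 11.1 kcal/mol, misses the computed 11.4 kcal/mol by 0.3 kcal/mol: inside the margin.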